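`F[B-:9](F)([CH2:6][CH:1]=[CH2:7])[N+:3](Cc1ccco1)=[CH2:2]`

How far does the barrier of the step below differ from level to level when one set of geometries is kept?

The bond to make is C7-C2 and the bond to break is C6-B9, in the step `F[B-:9](F)([CH2:6][CH:1]=[CH2:7])[N+:3](Cc1ccco1)=[CH2:2]>>F[B:9](F)[N:3](Cc1ccco1)[CH2:2][CH2:7][CH:1]=[CH2:6]`. The step drawn here, read from left to right, is a transfer of the allyl group from boron to the imine carbon within the adduct of an allylborane with an imine, over a ring of six, giving an aminoborane. On the left, B9 carries two fluorines, the allyl group through C6, and N3. N3 is doubly bonded to C2 and also bears the furylmethyl group. B9 has a negative formal charge and N3 a positive one. On the right, both atoms carry no formal charge. In the drawing, C7-C1 drops to a single bond, C1-C6 rises to a double bond and N3-C2 drops to a single bond. At the saddle point the reacting atoms form a ring of six atoms, in the chair shape.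

The saddle point and the minima on both sides were optimised at B3LYP-D3(BJ)/def2-SVP in gas phase, and every other level here is a single point on those geometries. How high is this saddle point, and what does each other level do to that number? Unless the sentence names something else, read every energy as electronic energy at B3LYP-D3(BJ)/def2-SVP in the gas phase and every barrier as measured from the reactant at its lowest located minimum.

The shifts come in order of the names. For the opening single point, with B3LYP-D3(BJ)/def2-SVP as the reference, B3LYP/6-31G(d)//B3LYP-D3(BJ)/def2-SVP moves the barrier, counted from the reactant at its lowest located minimum, by no more than 0.6 kcal/mol, in electronic energy in the gas phase: the two values count as about the same. On the same basis set with the dispersion term, with B3LYP-D3(BJ)/def2-SVP as the reference, B3LYP-D3(BJ)/6-31G(d)//B3LYP-D3(BJ)/def2-SVP moves the barrier, counted from the reactant at its lowest located minimum, by no more than 0.7 kcal/mol, in electronic energy in the gas phase: the two values count as about the same. A different functional on a different basis set comes next: with B3LYP-D3(BJ)/def2-SVP as the reference, M06-2X/6-311+G(d,p)//B3LYP-D3(BJ)/def2-SVP gives a barrier, counted from the reactant at its lowest located minimum, that is 2.7 kcal/mol higher, in electronic energy in the gas phase. That basis set then carries a third functional: with B3LYP-D3(BJ)/def2-SVP as the reference, ωB97X-D/6-311+G(d,p)//B3LYP-D3(BJ)/def2-SVP gives a barrier, counted from the reactant at its lowest located minimum, that is 3.1 kcal/mol higher, in electronic energy in the gas phase. Finally the third functional stands on the basis set of the reference: with B3LYP-D3(BJ)/def2-SVP as the reference, ωB97X-D/def2-SVP//B3LYP-D3(BJ)/def2-SVP gives a barrier, counted from the reactant at its lowest located minimum, that is 1.6 kcal/mol higher, in electronic energy in the gas phase.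

Now the barriers themselves, in that order, opening with the reference. The calculation gives a 5.0 kcal/mol barrier at B3LYP-D3(BJ)/def2-SVP in the gas phase, in electronic energy, above the reactant at its lowest located minimum. The opening single point has a 5.6 kcal/mol barrier at B3LYP/6-31G(d)//B3LYP-D3(BJ)/def2-SVP in the gas phase, in electronic energy, above the reactant at its lowest located minimum. With the dispersion term on that basis set, the saddle point stands at a 4.3 kcal/mol barrier at B3LYP-D3(BJ)/6-31G(d)//B3LYP-D3(BJ)/def2-SVP in the gas phase, in electronic energy, above the reactant at its lowest located minimum. The second functional yields a 7.7 kcal/mol barrier at M06-2X/6-311+G(d,p)//B3LYP-D3(BJ)/def2-SVP in the gas phase, in electronic energy, above the reactant at its lowest located minimum. The third functional on that basis set yields an 8.1 kcal/mol barrier at ωB97X-D/6-311+G(d,p)//B3LYP-D3(BJ)/def2-SVP in the gas phase, in electronic energy, above the reactant at its lowest located minimum. On the basis set of the reference, it comes out with a 6.6 kcal/mol barrier at ωB97X-D/def2-SVP//B3LYP-D3(BJ)/def2-SVP in the gas phase, in electronic energy, above the reactant at its lowest located minimum.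

Now the reaction energies, over the same levels and in the same order. For the whole step from the iminium-type adduct to the aminoborane, the reference gives a reaction energy of -24.4 kcal/mol at B3LYP-D3(BJ)/def2-SVP in the gas phase, in electronic energy, between the reactant and the product, each at its lowest located minimum. The opening single point has a reaction energy of -25.8 kcal/mol at B3LYP/6-31G(d)//B3LYP-D3(BJ)/def2-SVP in the gas phase, in electronic energy, between the reactant and the product, each at its lowest located minimum. Its partner with the dispersion term has a reaction energy of -25.3 kcal/mol at B3LYP-D3(BJ)/6-31G(d)//B3LYP-D3(BJ)/def2-SVP in the gas phase, in electronic energy, between the reactant and the product, each at its lowest located minimum. The second functional yields a reaction energy of -24.2 kcal/mol at M06-2X/6-311+G(d,p)//B3LYP-D3(BJ)/def2-SVP in the gas phase, in electronic energy, between the reactant and the product, each at its lowest located minimum. The third functional yields a reaction energy of -25.1 kcal/mol at ωB97X-D/6-311+G(d,p)//B3LYP-D3(BJ)/def2-SVP in the gas phase, in electronic energy, between the reactant and the product, each at its lowest located minimum. On the basis set of the reference, it comes out with a reaction energy of -27.2 kcal/mol at ωB97X-D/def2-SVP//B3LYP-D3(BJ)/def2-SVP in the gas phase, in electronic energy, between the reactant and the product, each at its lowest located minimum.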